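Question: what does the computed free-energy barrier of the rearrangement `[H]/N=[C:5](C(=O)O)\[C:1]([C-:8]=[NH2+:2])=[N:9]\[H]>>[H]/N=[C:5](/C(=O)O)[C:8](=[C:1]=[NH:9])[NH2:2]` come to as a rate constant and a half-life?

Answer. In the reactant `[H]/N=[C:5](C(=O)O)\[C:1]([C-:8]=[NH2+:2])=[N:9]\[H]`, C5 carries an imine nitrogen and the carboxylic acid group and is bonded to C1. C1 bears the imine nitrogen N9 and is also bonded to C8, the carbon drawn with a negative charge, whose neighbour N2 is drawn with a positive charge. In the product `[H]/N=[C:5](/C(=O)O)[C:8](=[C:1]=[NH:9])[NH2:2]`, C5 with both its groups stands on C8. The bond C5-C8 forms and the bond C5-C1 breaks, and at the transition state the reacting atoms form a ring of three atoms. C8-N2 drops to a single bond and C8-C1 rises to a double bond. How high is the barrier to this shift, and how long does the starting molecule last?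

For what comes next, energies are given in free energy (low modes after Grimme, 1 M) at ωB97M-V/def2-TZVP//B3LYP-D3(BJ)/def2-SVP in the gas phase, unless something else is named, and a barrier is counted from the minimum at the reactant end of the path. The shift of C5 costs a barrier of 27.2 kcal/mol in free energy (low modes after Grimme, 1 M) above the minimum at the reactant end of the path at ωB97M-V/def2-TZVP//B3LYP-D3(BJ)/def2-SVP in the gas phase.

A rate constant here is what transition state theory gives for such a barrier at one temperature, for the gas phase. A half-life is the time after which half of the starting molecules are left at that rate constant.

The theory returns an Eyring rate constant of 7.7 x 10^-8 s-1 at 298.15 K (25 °C), from the free energy (low modes after Grimme, 1 M) barrier carried to that temperature, which yields a half-life of 104.5 d at 298.15 K (25 °C), from the free energy (low modes after Grimme, 1 M) barrier carried to that temperature. That is a time counted in months. Next comes an Eyring rate constant of 1.1 x 10^-4 s-1 at 353 K (80 °C), from the free energy (low modes after Grimme, 1 M) barrier carried to that temperature, with a half-life of 108.3 min at 353 K (80 °C), from the free energy (low modes after Grimme, 1 M) barrier carried to that temperature. That is a matter of hours. The third pair is an Eyring rate constant of 5.9 x 10^-3 s-1 at 393 K (120 °C), from the free energy (low modes after Grimme, 1 M) barrier carried to that temperature and a half-life of 116.9 s at 393 K (120 °C), from the free energy (low modes after Grimme, 1 M) barrier carried to that temperature. That is a matter of minutes.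

All of these times are estimates from a model. None of these times is sharper than the barrier behind it, and a barrier at this level may be off by 3 to 5 kcal/mol, which at room temperature is a factor of about 160 to 4,600 in rate.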